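In `[H]/N=[CH:1]/[N:2](C)[CH:8]=[CH2:5]>>[H]/N=[CH:1]/[CH2:5]/[CH:8]=[N:2]/C`, the bond to be made is C1-C5 and the bond to be broken is N2-C1. By its class are meant the steps of two public data sets, computed anew, that share its pattern of bonds formed, broken and changed in order between the same elements.

The reactant is an open-chain formamidine whose substituted nitrogen, N2, bears a methyl group and a vinyl group. C1 is the amidine carbon: it carries one hydrogen, is double-bonded to an imine nitrogen with a hydrogen of its own, and is single-bonded to N2. N2 has three single bonds, to C1, to the methyl carbon and to C8. C8 carries one hydrogen and is double-bonded to C5, the methylene end of the vinyl group, which carries two hydrogens.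

One molecule enters the step and one molecule comes out of it, and the two are isomers. N2-C1 breaks and C1-C5 forms, which transfers the carbon C1, with its imine nitrogen and its hydrogen, from the nitrogen N2 to the carbon C5. In the same step N2-C8 rises to a double bond and C8-C5 drops to a single bond. Every hydrogen stays on the atom that carried it in the reactant, and the methyl group stays on N2.

New in the product are a carbon-carbon single bond and a carbon-nitrogen double bond: C5 is now a methylene carbon joining two imine carbons, C1 and C8, and N2 is now an imine nitrogen bearing the methyl group. Both ends of the step are open chains as drawn. At the saddle point the reacting atoms C1, N2, C8 and C5 form a ring of four atoms.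

Geometries from B3LYP-D3(BJ)/def2-SVP; on them electronic energies in the gas phase, barriers from the minimum at the reactant end of the path. Between B3LYP/def2-SVP and B3LYP-D3(BJ)/def2-SVP this step's barrier moves by -0.1 kcal/mol: from 83.3 kcal/mol to 83.2 kcal/mol. For that change the class's median is -0.1 kcal/mol over 196 steps computed alike; eight of ten lie between -1.3 kcal/mol and +0.7 kcal/mol; this step lies inside that span. The class's median move, -0.1 kcal/mol, is small: what counts on a next step of this class computed alike is the allowance: the barrier at B3LYP/def2-SVP with the median added came within 1.2 kcal/mol of the barrier at B3LYP-D3(BJ)/def2-SVP in eight of ten or more of these steps. On this step itself 83.3 kcal/mol with the median added gives 83.2 kcal/mol, 0.0 kcal/mol from the 83.2 kcal/mol at B3LYP-D3(BJ)/def2-SVP: within that allowance; with nothing added the two barriers lie 0.1 kcal/mol apart; this step is itself among the 196 steps counted.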